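`FC(F)(CCC[C:5](=O)[C@H:3]1[CH2:1][CH2:8][C@H:6]([CH2:2][CH2:7]1)[c:4]1nc(no1)-c1sccn1)F`

The part that moves is the carbocycle C3-C7-C2-C6-C8-C1 of `FC(F)(CCC[C:5](=O)[C@H:3]1[CH2:1][CH2:8][C@H:6]([CH2:2][CH2:7]1)[c:4]1nc(no1)-c1sccn1)F`. No bond forms or breaks: this is a cyclohexane ring leaving its chair. C3 carries the ketone carbon C5, with its trifluorobutyl chain, and C6 carries C4 of an oxadiazole ring, which in turn bears a thiazole ring. In the chair, C5 on C3 is equatorial and C4 on C6 is axial. Behind both energies and geometries stands OrbMol v2, which is a neural network potential.

The forecaster started from plain cyclohexane, where leaving the chair meant passing a half-chair-like barrier and ending in a twist-boat well above the chair. It judged the flat oxadiazole at C6 a mild axial group, able to turn its face toward the syn-axial hydrogens, and took the start to be only slightly raised. In a twist-boat, it reasoned, a cis pair of this kind could sit with both groups roughly pseudo-equatorial, releasing most of the axial strain and lowering the end relative to the parent. It thought the barrier should fall less, because torsional eclipsing around the ring dominated the transition region and C4 was only partly relieved there. The ketone at C5 was treated as a spectator that stayed equatorial-like, with its chain too remote to matter. A gas-phase attraction between the polar carbonyl and the electron-poor heteroaryl ring seemed able to add a little stabilisation of boat-like forms. It therefore settled on a barrier slightly under the parent's and a twist-boat well above the start.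

The two minima are a chair and a boat-like form. The ring's puckering amplitude goes from 0.57 Å in the chair to 0.58 Å at the top of the barrier and to 0.73 Å in the boat-like form. Barriers count from the first minimum, as gas-phase electronic energy. The path passes over a barrier of 6.1 kcal/mol. The path started from a single initial conformer. The second minimum sits 2.3 kcal/mol above the first. The profile also gives 3.8 kcal/mol for the reverse step. The potential imitates ωB97M-V in def2-TZVPD.

The guess of 9.8 kcal/mol for the barrier proved 3.7 kcal/mol too high. The guess of 4.6 kcal/mol for the end minus the start ended up 2.3 kcal/mol too high. A chair with an axial group need not be the lower of the ring's two chairs. Other ways out of this chair, and the other chair, were not computed.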